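Question: starting from the drawn structures, how does the addition `C[CH:9](C)[CH:2]=O.[O-:3][NH+:7]=[CH2:6]>>C[CH:9](C)[CH2:6][NH:7][O:3][CH:2]=O` run, what does its transition state look like, and how high is its barrier?

Begin with the groups around the reacting atoms. Partner A is `[CH2:6]=[NH+:7][O-:3]`, which bears O3, C6 and N7, and partner B is `C[CH:9](C)[CH:2]=O`, which bears C2 and C9. C9 carries two methyl groups and one hydrogen, and it is bonded to C2, the carbon of the formyl group. In the other molecule O3 is drawn with a negative formal charge, N7 with a positive one, and C6 is a methylene end doubly bonded to N7. To reach `C[CH:9](C)[CH2:6][NH:7][O:3][CH:2]=O`, C9-C6 forms and C2-O3 forms, while C9-C2 breaks. The reacting atoms C2, O3, N7, C6 and C9 make up a ring of five at the transition state, yet the product is an open chain.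

What would one expect from these structures alone? The forecaster reasoned that the negatively charged oxygen should attack the electrophilic carbonyl carbon as the leading motion. It reasoned that the secondary alkyl group would then migrate with its electron pair toward the methylene carbon. The forecaster therefore pictured the new carbon-oxygen bond as further along than the stretching carbon-carbon bond at the transition state. The forecaster also thought that cleaving an ordinary carbon-carbon single bond would demand a large distortion, so that the barrier should lie above those of common cycloadditions.

Now the geometry. The optimised saddle point shows 2.36 Å for C9-C6 and 1.53 Å for C2-O3 and 2.12 Å for C9-C2 at the transition state. On the carbon-oxygen distance, the forecast of 1.90 Å for C2-O3 came out 0.37 Å too long. The forecast of 2.10 Å for C9-C2 came out 0.02 Å too short, which counts as a hit.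

How far has each bond come? For this question the charges are IAO charges and the bond orders are of Wiberg's kind, in the IAO basis, at B3LYP-D3(BJ)/def2-SVP. By that measure C2-O3 stands at 67% of its change in bond order at the transition state, and C9-C2 stands at 55% of its change in bond order. For the third bond, C9-C6 stands at 32% of its change in bond order. As to these two new bonds, along the path C9-C6 lags behind C2-O3. Regarding the attack set against the cleavage, the blind forecast that C2-O3 would be further along than C9-C2 at the transition state has the numbers leaning in its favour: they put C2-O3 ahead, though not by enough on every measure for a firm call. In location, the saddle point is central, and the path has a single stage.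

Which molecule gives electrons? In the calculation partner A has given up 0.21 e of charge at the transition state.

Finally the height of the barrier. A word on convention: what follows is electronic energy at M06-2X/def2-TZVP on geometries from B3LYP-D3(BJ)/def2-SVP in the gas phase wherever nothing else is named, with each barrier counted from the separated molecules. The calculation finds a barrier of 55.2 kcal/mol in electronic energy above the separated molecules at M06-2X/def2-TZVP//B3LYP-D3(BJ)/def2-SVP in the gas phase. Here the blind forecast of 52.0 kcal/mol for the barrier in electronic energy above the separated molecules at M06-2X/def2-TZVP//B3LYP-D3(BJ)/def2-SVP in the gas phase came out 3.2 kcal/mol too low.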